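The problem is this: `C[C:9](C)=[CH2:3].N[CH:2]=[O:8]>>C[C:9]1(C)[O:8][CH:2](N)[CH2:3]1` joins `[CH2:3]=[C:9](C)C` and `N[CH:2]=[O:8]` into one product, `C[C:9]1(C)[CH2:3][CH:2](N)[O:8]1`, and the saddle point of the step is to be characterised. How high is the barrier, and how long are the two new bonds, C3-C2 and C9-O8, at the transition state? On the convention of the answer: what follows is electronic energy at B3LYP-D3/TZVP in the gas phase wherever nothing else is named, with each barrier counted from the separate reactants, each as the data set optimised it on its own. The energies are the RGD1 data set's own, at B3LYP-D3/TZVP; the set assigned the saddle point to this reaction with a trained classifier and reports no path followed from it at a DFT level; bond orders and charges are ours, at B3LYP-D3(BJ)/def2-SVP on the data set's geometries.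

The solution begins with the drawn structures. In the reactants, C9 carries two methyl groups and is doubly bonded to the methylene carbon C3. In the other reactant, C2 carries an amino group and a hydrogen and is doubly bonded to O8. In the product, C9, O8, C2 and C3 make up a ring of four atoms. Between these pictures C3-C2 forms and C9-O8 forms, while C9-C3 drops to a single bond and C2-O8 drops to a single bond. The reacting atoms at the saddle point form a ring of four atoms as well.

A solver must then ask what kind of transition state such a closure has. The forecaster reasoned that a four-centre closure of two double bonds cannot use both pi systems in a symmetry-friendly way, so the barrier should be high and the two new bonds should be unequal. It reasoned that C3 is the unsubstituted and nucleophilic terminus, and that C9 could support positive charge with its two methyl groups. The forecaster held that C2 is the electrophilic site, and that the amino group would dampen this by donating into the carbonyl group. The saddle point was therefore expected to be built around a fairly short contact between C3 and C2, with the contact of O8 and C9 expected to be clearly longer. For the height, the forecaster argued that the dampened carbonyl group and a four-membered product without compensating stabilisation should put the barrier above usual cycloaddition values.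

Now the geometry. For the saddle point the calculation gives lengths of 1.96 Å for C3-C2 and 2.01 Å for C9-O8 at the transition state. On the carbon-carbon contact, the forecast of 2.05 Å for C3-C2 came out 0.09 Å too long, which counts as a hit. On the carbon-oxygen contact, the forecast of 2.35 Å for C9-O8 came out 0.34 Å too long.

Lengths of bonds between different elements are awkward to set side by side, and bond orders offer a second view; charges are IAO charges and bond orders are Wiberg bond orders in the IAO basis, at B3LYP-D3(BJ)/def2-SVP on the data set's geometries. The calculation gives a C3-C2 bond order of 0.48 at the transition state and a C9-O8 bond order of 0.33. The two former double bonds show a C9-C3 bond order of 1.22 and a C2-O8 bond order of 1.20. As shares of each bond's change, C3-C2 has made 50% of its change in bond order, and C9-O8 has made 37% of its change in bond order. The calculation also gives a synchronicity of 0.84 at the transition state. The question of polarity is addressed by the charges: the alkene carbons appear as C3 with a charge of -0.44 e at the transition state and C9 with a charge of 0.26 e, and the carbonyl atoms as O8 with a charge of -0.61 e and C2 with a charge of 0.31 e.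

There remains the height. The calculation gives a barrier of 53.9 kcal/mol in electronic energy at B3LYP-D3/TZVP in the gas phase (above the separate reactants, each as the data set optimised it on its own). On this quantity, the blind forecast of 38.0 kcal/mol for the barrier in electronic energy at B3LYP-D3/TZVP in the gas phase (above the separate reactants, each as the data set optimised it on its own) came out 15.9 kcal/mol too low. The balance between the two sides is given as a reaction energy of 8.9 kcal/mol in electronic energy at B3LYP-D3/TZVP in the gas phase (between the molecules of the two sides, each as the data set optimised it on its own). For the opening of the ring the calculation gives a reverse barrier of 45.1 kcal/mol in electronic energy at B3LYP-D3/TZVP in the gas phase (above the product as the data set optimised it on its own).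

The answer: a barrier of 53.9 kcal/mol in electronic energy at B3LYP-D3/TZVP in the gas phase (above the separate reactants, each as the data set optimised it on its own); C3-C2 at 1.96 Å and C9-O8 at 2.01 Å at the transition state.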